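`COc1ccc([C:3]2=[CH:4][CH2:9][O:1][S@@:6](=O)[CH2:5]2)cc1`

A para-methoxyphenyl group sits on C3, the ring carbon that is double-bonded to C4. The ring holds six atoms: C3, C4, C9, O1, S6 and C5. C9 is a methylene carbon next to C4 and carries O1; C5 is a methylene carbon next to C3 and carries S6. S6 also bears a second oxygen outside the ring, joined to it by a double bond. The reaction as drawn is `COc1ccc([C:3]2=[CH:4][CH2:9][O:1][S@@:6](=O)[CH2:5]2)cc1>>COc1ccc([C:3]([CH:4]=[CH2:9])=[CH2:5])cc1.O=[S:6]=[O:1]`. The step drawn here, read from left to right, is a retro-hetero-Diels-Alder loss of sulfur dioxide from a sultine to a diene.

Two bonds break, C5-S6 and C9-O1. C5-C3 rises to a double bond, as do C4-C9 and O1-S6, and C3-C4 drops to a single bond. Read from the drawing, the four carbons C5, C3, C4 and C9 stay joined in one chain, with the para-methoxyphenyl group on C3, an inner carbon of the diene. S6 keeps O1 and its second oxygen, and these three atoms leave as sulfur dioxide.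

For the energies that come now, energies are given in electronic energy at B3LYP-D3(BJ)/def2-SVP in the gas phase, unless something else is named, and a barrier is counted from the minimum at the reactant end of the path. This step's numbers are for its exo transition state, which lies above the endo one. For the bonds along the path, the bond orders are of Wiberg's kind, in the IAO basis. Along the path the bonds change in one stage. With two ring bonds to break and a new double bond to appear at each of three places in the ring, where on the path does the transition state lie? The transition state lies at 38% of the stretch of the path in which the bonds change. Judged by how far the bond changes have come, the transition state is central.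

How high does the energy stand at that point? The calculation gives a barrier of 17.8 kcal/mol in electronic energy above the minimum at the reactant end of the path at B3LYP-D3(BJ)/def2-SVP in the gas phase. Beside it stands a barrier of 22.7 kcal/mol in electronic energy above the minimum at the reactant end of the path at ωB97M-V/def2-TZVP//B3LYP-D3(BJ)/def2-SVP in the gas phase.

How long are the two breaking bonds, C5-S6 and C9-O1, on the far side of the transition state? 51% into the stretch of the path in which the bonds change, the electronic energy at B3LYP-D3(BJ)/def2-SVP in the gas phase stands at 16.1 kcal/mol above the minimum at the reactant end of the path; C5-S6 is 2.36 Å long (bond order 0.32), C9-O1 is 2.19 Å long (0.20). Toward the close of the stretch, C5 and C9 are again the atoms to look at, each in its bond to the departing sulfur dioxide unit. 98% into that stretch the energy stands at 8.7 kcal/mol; C5-S6 is 2.72 Å long (bond order 0.12), C9-O1 is 2.76 Å long (0.03). The point at 98% of that stretch is not the path's end: its energy stands 3.2 kcal/mol above the minimum at the product end of the path. The step has a reaction energy of 5.5 kcal/mol in electronic energy between the minima at the two ends of the path at B3LYP-D3(BJ)/def2-SVP in the gas phase.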